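In the reactant `c1ccc([S:9][O:4][CH2:5][C:2]#[C:6]c2cccnc2)cc1`, a phenyl ring sits on sulfur S9, and S9 is bonded to oxygen O4. O4 carries the methylene carbon C5, which bears two hydrogens and is linked to the alkyne carbon C2. The other alkyne carbon, C6, carries a pyridine ring, bonded through a ring carbon one atom removed from the ring nitrogen. The product is `c1ccc([S@@:9]([C:6](c2cccnc2)=[C:2]=[CH2:5])=[O:4])cc1`. As drawn, from left to right, this step is a [2,3]-sigmatropic rearrangement of a propargylic sulfenate to an allenyl sulfoxide. The two molecules contain the same atoms, so they are isomers. In the product, S9 has three neighbours: the phenyl ring, O4 and C6. C6 bears the pyridine ring and stands at one end of a chain of three carbons joined by two double bonds; C2 is the middle carbon of that chain and bears no hydrogen, and C5 is its methylene end. The bond C6-S9 is new on the product side, and the bond C5-O4 is gone, which leaves S9 as the sole neighbour of O4. C6-C2 is a triple bond in the reactant and a double bond in the product. C2-C5 rises to a double bond, and O4-S9 rises to a double bond as well. At the transition state the reacting atoms S9, O4, C5, C2 and C6 form a ring of five atoms. The product drawing marks a defined configuration at S9, and the reactant drawing carries no such mark. Reaction energies are differences between the reactant and the product, each at its lowest located minimum; all energies are electronic energies in the gas phase; one set of geometries, optimised at B3LYP-D3(BJ)/def2-SVP, serves both levels. From B3LYP-D3(BJ)/def2-SVP to ωB97M-V/def2-TZVP this step's reaction energy goes from 10.6 kcal/mol to 1.5 kcal/mol: a shift of -9.1 kcal/mol. Within the class, over 89 counted steps, shifts run from -9.2 kcal/mol to -6.7 kcal/mol in eight cases of ten, with a median of -7.8 kcal/mol; this step, one of those counted, lies inside that span. Given a further step of the class, the reaction energy at ωB97M-V/def2-TZVP is estimated as the one at B3LYP-D3(BJ)/def2-SVP less 7.8 kcal/mol, with a margin of 1.4 kcal/mol (how far that span reaches from its median); such a margin covers the move from one level to the other and says nothing of the error left at the second. On this step: 10.6 kcal/mol less 7.8 kcal/mol gives 2.8 kcal/mol, against 1.5 kcal/mol at ωB97M-V/def2-TZVP, 1.3 kcal/mol away, inside the margin. By experiment this kind of rearrangement runs downhill, even where a calculation makes it uphill: in solution, propargylic sulfenates as a rule turn wholly into the allenyl sulfoxides.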